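`C[C:7](N)=[CH2:6].C[NH:1][CH:2]=O`

On seeing the two structures the forecaster thought of an exchange across four centers. C6 should attack C2, while N1 should leave C2 and settle on C7. The forecaster reasoned that the amino group on C7 would give the push. It pictured C7 as a carbon ready to capture N1 at that moment.

The drawn equation fixes the bookkeeping. Two bonds form, C2-C6 and N1-C7, and one breaks, N1-C2. C7-C6 drops to a single bond. The atoms N1, C2, C6 and C7 are the four in play.

What would such a step cost? The forecaster reasoned that the barrier would carry the price of severing the amide carbon-nitrogen bond with no proton relay to help. It argued that the formyl carbon would be a poor electrophile toward a neutral enamine. The four-center arrangement should add a further cost of its own.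

Where on the path would the saddle point sit? The forecaster judged the whole exchange to be roughly thermoneutral to somewhat uphill. It inferred that this would push the transition state toward the middle of the path. It expected C2-C6 to be still forming at that point, and it expected N1-C2 to be stretched past a normal amide bond but not yet severed. The forecaster concluded that the transition state would be central.

The calculation now takes over. Partner A is `C[NH:1][CH:2]=O`, which bears N1 and C2, and partner B is `[CH2:6]=[C:7](C)N`, which bears C6 and C7. The saddle point between them carries a single imaginary frequency of 350i cm-1, and the path runs in one stage. The reacting atoms form a ring of four atoms there.

How long is C2-C6 at that point? The optimised structure has a C2-C6 distance of 1.64 Å at the transition state, and the forecast of 2.05 Å for C2-C6 is 0.41 Å longer than the calculated value. For comparison, the path ends with a C2-C6 distance of 1.51 Å at the product end of the path.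

And the bond that breaks? The path opens with an N1-C2 distance of 1.36 Å at the reactant end of the path. At the saddle point the structure shows an N1-C2 distance of 1.60 Å at the transition state, and the forecast of 1.85 Å for N1-C2 is 0.25 Å longer than the calculated value.

What of the link that N1 makes to C7? In the same structure the calculation has an N1-C7 distance of 2.16 Å, and the path closes with an N1-C7 distance of 1.47 Å at the product end of the path.

Lengths give one view of the structure, and bond orders give another. Bond orders are Wiberg bond orders in the IAO basis and charges are IAO charges, at B3LYP-D3(BJ)/def2-SVP. How far has each bond come, then? The saddle point carries a bond order of 0.79 for C2-C6 at the transition state, a bond order of 0.30 for N1-C7 and a bond order of 0.76 for N1-C2. Beside them stands a bond order of 1.08 for C7-C6. Counted against the two ends of the path, C2-C6 has made 79% of its change in bond order, while N1-C2 has made 40% of its change in bond order. N1-C7 has made 31% of its change in bond order.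

In what order do the changes run? Along the path N1-C7 lags behind C2-C6, and along the path N1-C2 lags behind C2-C6. Along the path N1-C7 and N1-C2 change together. The structure has a synchronicity of 0.71 at the transition state.

Where does that leave the saddle point on the path? On average the three forming and breaking bonds stand at 50% of their change in bond order at the transition state, and the blind forecast that the transition state would be central holds: this is a central transition state.

Which way does charge flow between the partners? The gap from the HOMO of partner B to the LUMO of partner A at B3LYP-D3(BJ)/def2-SVP, 6.2 eV, is smaller than the gap from the HOMO of partner A to the LUMO of partner B at B3LYP-D3(BJ)/def2-SVP, 8.0 eV. At the saddle point, partner B has given up 0.40 e of charge at the transition state, and partner A has taken up 0.40 e of charge at the transition state.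

What remains is the height of the climb. Unless something else is named, an energy here is an electronic energy at ωB97M-V/def2-TZVP on geometries from B3LYP-D3(BJ)/def2-SVP in the gas phase, and a barrier is counted from the separated molecules. On the cost of reshaping the partners, the electronic distortion energy of partner A at B3LYP-D3(BJ)/def2-SVP in the gas phase, 50.2 kcal/mol, is larger than that of partner B, 21.4 kcal/mol. Set against that stands an electronic interaction energy of -30.9 kcal/mol between the two distorted partners at the transition state at B3LYP-D3(BJ)/def2-SVP in the gas phase. The 50.2 kcal/mol of electronic energy to distort partner A, the 21.4 kcal/mol of electronic energy to distort partner B and the electronic interaction energy of -30.9 kcal/mol between them add up to the barrier of 40.7 kcal/mol in electronic energy above the separated molecules at B3LYP-D3(BJ)/def2-SVP in the gas phase. The final figure for the climb is a barrier in electronic energy above the separated molecules at ωB97M-V/def2-TZVP//B3LYP-D3(BJ)/def2-SVP in the gas phase that comes to 43.4 kcal/mol, and the blind forecast of 42.0 kcal/mol for the barrier in electronic energy above the separated molecules at ωB97M-V/def2-TZVP//B3LYP-D3(BJ)/def2-SVP in the gas phase lies 1.4 kcal/mol under the calculated value and counts as a hit.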